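What does the drawing commit to? The step as drawn is `C1CC([CH:6]=[O+:2][BH3-:8])C1>>C1CC([CH2:6][O:2][BH2:8])C1`. On the left, C6 bears one hydrogen and a saturated carbon ring, and it is double-bonded to O2. O2 carries a formal positive charge and is bonded to B8. B8 carries a formal negative charge and three hydrogens, H8 among them. The ring itself has four carbons. On the right, the former H8 stands on C6, and O2 links C6 to B8, which keeps two hydrogens. So the H8-C6 bond forms, the B8-H8 bond breaks, and C6-O2 drops to a single bond.

The step drawn here, read from left to right, is a hydride shift from boron to carbon in the Lewis adduct of a borane and a carbonyl compound.

What should this cost? The forecaster reasoned that H8 and C6 are held next to each other. It reasoned that coordination to boron makes C6 strongly electrophilic. It expected a low barrier from these two features. The forecaster thought that the four-centre arrangement and the stretching B8-H8 bond would still cost some energy. And what of the energy released? The forecaster argued that a weak dative link and a carbon-oxygen pi bond would give way to a strong covalent boron-oxygen bond and a carbon-hydrogen bond. It concluded that the step should release a great deal of energy.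

Before a height can be quoted, its terms must be fixed: energies are given in electronic energy at ωB97M-V/def2-TZVP//B3LYP-D3(BJ)/def2-SVP in the gas phase, unless something else is named, and a barrier is counted from the reactant at its lowest located minimum. How high is the saddle point, then? The calculation gives a barrier of 14.3 kcal/mol in electronic energy above the reactant at its lowest located minimum at ωB97M-V/def2-TZVP//B3LYP-D3(BJ)/def2-SVP in the gas phase. The blind forecast of 9.0 kcal/mol for the barrier in electronic energy above the reactant at its lowest located minimum at ωB97M-V/def2-TZVP//B3LYP-D3(BJ)/def2-SVP in the gas phase lies 5.3 kcal/mol under the calculated value.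

Is that starting point the only one to ask about? The minimum at the reactant end of the path is a starting point of its own. Counted from there, the climb comes to a barrier of 13.9 kcal/mol in electronic energy above the minimum at the reactant end of the path at ωB97M-V/def2-TZVP//B3LYP-D3(BJ)/def2-SVP in the gas phase.

What happens when the method changes and the structures stay? Keeping the structures of the saddle point and of the minima on both sides as B3LYP-D3(BJ)/def2-SVP gave them, the barrier in electronic energy above the reactant at its lowest located minimum in the gas phase is 16.3 kcal/mol at B3LYP-D3(BJ)/def2-SVP, 16.0 kcal/mol at B3LYP/6-31G(d), 14.1 kcal/mol at M06-2X/6-311+G(d,p), 15.1 kcal/mol at M06-2X/6-31G(d) and 14.3 kcal/mol at ωB97M-V/def2-TZVP. How far does each of these stand from the level that supplied the structures? Set against B3LYP-D3(BJ)/def2-SVP, B3LYP/6-31G(d)//B3LYP-D3(BJ)/def2-SVP moves the barrier, counted from the reactant at its lowest located minimum, by 0.3 kcal/mol, which counts as about the same, both in electronic energy in the gas phase. Next, set against B3LYP-D3(BJ)/def2-SVP, M06-2X/6-31G(d)//B3LYP-D3(BJ)/def2-SVP lowers the barrier, counted from the reactant at its lowest located minimum, by 1.2 kcal/mol, both in electronic energy in the gas phase. Finally, set against B3LYP-D3(BJ)/def2-SVP, M06-2X/6-311+G(d,p)//B3LYP-D3(BJ)/def2-SVP lowers the barrier, counted from the reactant at its lowest located minimum, by 2.2 kcal/mol, both in electronic energy in the gas phase.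

Where does the step lead? The path ends with a reaction energy of -37.4 kcal/mol in electronic energy between the minima at the two ends of the path at ωB97M-V/def2-TZVP//B3LYP-D3(BJ)/def2-SVP in the gas phase. The path also shows a reaction energy of -37.0 kcal/mol in electronic energy between the minima at the two ends of the path at B3LYP-D3(BJ)/def2-SVP in the gas phase. The calculation adds a reaction energy of -37.4 kcal/mol in electronic energy between the separate, relaxed molecules of the two sides at ωB97M-V/def2-TZVP//B3LYP-D3(BJ)/def2-SVP in the gas phase. The blind forecast of -44.0 kcal/mol for the reaction energy in electronic energy between the separate, relaxed molecules of the two sides at ωB97M-V/def2-TZVP//B3LYP-D3(BJ)/def2-SVP in the gas phase lies 6.6 kcal/mol under the calculated value.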